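I start with the drawing, the reaction as written for the methyl member: `C[N:7]=[N+:5]=[N-:6].C1CC[C:2](=[CH2:1])C1>>C[N:7]1[N:5]=[N:6][C:2]2(CCCC2)[CH2:1]1`. The azide `C[N:7]=[N+:5]=[N-:6]` carries a methyl group on N7. The other partner is the alkene `[CH2:1]=[C:2]1CCCC1`, with a five-membered ring through C2 and a methylene end at C1. Two bonds form: N7-C1 and N6-C2. A new ring of five atoms closes, made of N7, N5, N6, C2 and C1. C2 ends up shared by both rings.

Now the one change. In the azide `CS(=O)(=O)[N:7]=[N+:5]=[N-:6]` a methylsulfonyl group takes the place of the methyl group. Nothing else differs. The changed group stands directly on N7, an atom that gains a bond in this step. I note that and move on to what the structures alone might suggest.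

The forecaster thought that the two alkyl links on C2 would make the alkene electron-rich. It reasoned that such an alkene would react best with an azide whose empty orbital lay low. It argued that the barrier would depend mainly on how electron-poor the azide was. The forecaster reasoned that a methyl group would leave the azide electron-rich and its empty orbital high. It expected the methylsulfonyl group to pull electron density out of the azide and to bring that orbital down. It concluded that the methylsulfonyl member would have the lower barrier, and it guessed a definite size for the gap.

The level is ωB97M-V/def2-TZVP//B3LYP-D3(BJ)/def2-SVP in the gas phase, the energies are given in electronic energy and a barrier is counted from the separated molecules, unless something else is named. The blind forecast that the methylsulfonyl member would have the lower barrier holds: the barrier in electronic energy above the separated molecules at ωB97M-V/def2-TZVP//B3LYP-D3(BJ)/def2-SVP in the gas phase for the methylsulfonyl member, 20.3 kcal/mol, is lower than that for the methyl member, 21.5 kcal/mol. As to the size of the gap, the blind forecast of 6.0 kcal/mol for the gap by which the methylsulfonyl member would lie below the other, both barriers taken in electronic energy above the separated molecules at ωB97M-V/def2-TZVP//B3LYP-D3(BJ)/def2-SVP in the gas phase, came out 4.8 kcal/mol too large. Going from the methyl member to the methylsulfonyl member, the barrier in electronic energy above the separated molecules at ωB97M-V/def2-TZVP//B3LYP-D3(BJ)/def2-SVP in the gas phase of the methylsulfonyl member lies 1.2 kcal/mol below that of the methyl member. I also look at the level that gave the geometries. The barrier in electronic energy above the separated molecules at B3LYP-D3(BJ)/def2-SVP in the gas phase for the methylsulfonyl member, 13.6 kcal/mol, is lower than that for the methyl member, 15.2 kcal/mol.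

Next I look inside each transition state. Bond orders are Wiberg bond orders in the IAO basis and charges are IAO charges, at B3LYP-D3(BJ)/def2-SVP. Where does each one sit on the path? The transition state is early in both members. I take the two new bonds, N7-C1 and N6-C2, one at a time, and then the two carbons. The two members are about the same in the share of its change in bond order that N7-C1 has made, the share of its change in bond order that N6-C2 has made, the charge on C1 and the charge on C2, all at the transition state. Where does each member end? The reaction energy in electronic energy between the separate, relaxed molecules of the two sides at ωB97M-V/def2-TZVP//B3LYP-D3(BJ)/def2-SVP in the gas phase for the methyl member, -32.8 kcal/mol, and that for the methylsulfonyl member, -32.3 kcal/mol, are about the same.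

That leaves the two ends of the azide. I take N7, the atom with the changed group. The charge on N7 at the transition state of the methylsulfonyl member, -0.46 e, is more negative than that at the transition state of the methyl member, -0.19 e. The other end is N6, the atom that bonds to C2. The charge on N6 at the transition state of the methyl member, -0.19 e, is more negative than that at the transition state of the methylsulfonyl member, -0.13 e. Does the charge on N6 at the transition state go along with the barrier?

In this pair the lower barrier in electronic energy above the separated molecules at ωB97M-V/def2-TZVP//B3LYP-D3(BJ)/def2-SVP in the gas phase goes with the less negative charge on N6 at the transition state.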